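Look at the groups on the reacting atoms as you read this drawing: `CC[C:5]1=[CH:7][C@H:9](C)[O:6]1>>CC[C:5](/[CH:7]=[CH:9]/C)=[O:6]`. As drawn, from left to right, this step is a four-electron ring opening of a 2H-oxete. What sits on the ring of the reactant? C5 carries an ethyl group and is double-bonded to C7, which carries one hydrogen. C9 is a stereocentre with a methyl group and one hydrogen. O6 links C5 and C9, closing a four-membered ring. And the product? It is an open-chain ketone, with O6 as the carbonyl oxygen on C5 and the alkene C7-C9 drawn trans, C5 and the methyl group on opposite sides. Which bonds change? O6-C9 breaks. O6-C5 rises to a double bond, C7-C9 rises to a double bond, and C5-C7 drops to a single bond. No structure was relaxed in a solvent model: each such model acts on the gas-phase geometries as they are; the zero of every barrier is the reactant at its lowest located minimum; the barriers told here are electronic energies, all at B3LYP-D3(BJ)/def2-SVP. From the gas phase to a conductor-like polarizable continuum model of acetonitrile this step's barrier goes from 23.6 kcal/mol to 22.0 kcal/mol, and the shift is -1.6 kcal/mol. With 318 steps of this class counted, this change of medium moves the barrier by -1.7 kcal/mol in the median; -2.4 kcal/mol to -0.8 kcal/mol covers eight of ten steps; this step, itself counted, lies within that span. Where a further step of this class comes in, the estimate of the barrier in the conductor-like model of acetonitrile is the value in the gas phase less 1.7 kcal/mol, plus or minus 0.9 kcal/mol, the farthest that the span runs from its median; the margin tells how well the one medium's barrier can stand in for the other's, nothing on the continuum model's accuracy; at 0.9 kcal/mol the margin is over half of the median's 1.7 kcal/mol: the rule says which way the barrier shifts rather than how far. Worked through for this step, 23.6 kcal/mol less 1.7 kcal/mol equals 21.9 kcal/mol, while the conductor-like model of acetonitrile gives 22.0 kcal/mol, and that leaves 0.1 kcal/mol, inside the margin; with nothing taken off the gap would be 1.6 kcal/mol.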